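`C[S@:6](=[O:4])[C:7](C)(C)[CH2:8]CCC#N>>C[S:6][OH:4].C[C:7](C)=[CH:8]CCC#N`

`C[S@@:6](=[O:4])[C:7](C)(C)[CH2:8]CC(F)F>>C[S:6][OH:4].C[C:7](C)=[CH:8]CC(F)F`

The two reactions drawn here belong to one class: read from left to right, each is a sulfoxide syn elimination.

One group changes between the two structures: the cyanomethyl member ends its chain in a cyanomethyl group, the difluoromethyl member in a difluoromethyl group. Now the skeleton, for my own later reference. Each reactant is a sulfoxide: sulfur S6 carries a methyl group, a double bond to O4, and a bond to C7. C7 is a quaternary carbon with two methyl groups and C8. C8 is a methylene carbon, one of its hydrogens named H8, and its remaining carbon neighbour is a second methylene. That second methylene bears the changed group. So the group sits not on a reacting atom but on a neighbour of one: one methylene stands between it and C8. The bond changes are identical in both reactions. H8-O4 forms, H8-C8 breaks and C7-S6 breaks. C8-C7 rises to a double bond, and S6-O4 drops to a single bond. Each member gives the same sulfur product, the sulfenic acid: a methyl group on S6, O4 on S6, the former H8 on O4. The other product is an alkene: C7 keeps its two methyl groups, and C8 keeps its remaining hydrogen and the chain, which still ends in the changed group.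

Both kinds of energy are computed on one set of geometries, optimised at B3LYP-D3(BJ)/def2-SVP, with the harmonic frequencies from there; a barrier means, for both members, the height above the reactant at its lowest located minimum; every barrier below is computed at B3LYP-D3(BJ)/def2-SVP in the gas phase; a gap is called only where it is larger than 1.0 kcal/mol; 298.15 K and 1 atm, ideal gas, are the conditions of the free energies.

In electronic energy one finds a barrier of 22.6 kcal/mol for the cyanomethyl member and of 21.6 kcal/mol for the difluoromethyl member: 1.0 kcal/mol apart, and so too close to call.

In free energy the calculation gives 17.9 kcal/mol for the cyanomethyl member and 16.8 kcal/mol for the difluoromethyl member; the difluoromethyl member's is the lower by 1.1 kcal/mol.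

The cyanomethyl member's barrier moves by -4.7 kcal/mol from electronic energy to free energy, the difluoromethyl member's by -4.8 kcal/mol: the gap (the difluoromethyl member's barrier less the cyanomethyl member's) goes from -1.0 kcal/mol to -1.1 kcal/mol and so moves by 0.1 kcal/mol.

Across 71 counted pairs of 85 reactions in this class, by size, the median move is 4.3 kcal/mol for a barrier and 0.6 kcal/mol for a gap, and eight gaps of ten move by 1.4 kcal/mol or less; of the 41 pairs with a called gap in electronic energy the order is the same in free energy for 33, the other way round for none and too close to call for 8; this pair is one of those counted.

If a further pair of this class is in question, take the gap in electronic energy as the estimate of the gap in free energy, usually to within 1.4 kcal/mol; the barriers themselves move at least twice as far: 4.3 kcal/mol in the median against 0.6 kcal/mol; none of these numbers says how accurate the harmonic treatment is.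

With 0.1 kcal/mol, the move of this pair's gap lies within the allowance of 1.4 kcal/mol; in electronic energy the two are too close to call; in free energy the difluoromethyl member has the lower barrier.

How often such an estimate holds was counted on some computed cases of the class; for further cases it may hold less often.

Outside that comparison, on the same geometries, the more reliable ωB97M-V/def2-TZVP gives electronic barriers of 34.8 kcal/mol for the cyanomethyl member and 33.7 kcal/mol for the difluoromethyl member.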